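`Cl[C:9]1=[CH:3]C[CH:7]=[CH:5]1.C[CH:1]=[O:6]>>C[C@@H:1]1[C@@H:7]2C[C@@H:3]([C:9](Cl)=[CH:5]2)[O:6]1`

`C[C:9]1=[CH:3]C[CH:7]=[CH:5]1.C[CH:1]=[O:6]>>C[C:9]1=[CH:5][C@H:7]2C[C@@H:3]1[O:6][C@@H:1]2C`

As drawn, from left to right, either reaction is a hetero-Diels-Alder reaction of a diene with a heterodienophile.

Both reactions share one heterodienophile, acetaldehyde, with its carbon-oxygen double bond C1-O6 and a methyl group on C1. Both dienes are five-membered rings in which the double bonds C9-C3 and C7-C5 are joined through C5-C9, and a methylene carbon links C3 and C7. Two bonds form in each reaction, C7-C1 and C3-O6, and none breaks. C1-O6, C9-C3 and C7-C5 each drop to a single bond, and C5-C9 rises to a double bond. The one group that is changed sits on C9: chlorine in the chloro member, a methyl group in the methyl member. C9 is an inner carbon of the diene; it gains no bond and stands next to C3, which gains the bond to O6. Each product is a bridged bicycle: a six-membered ring of C3, O6, C1, C7, C5 and C9, spanned by the methylene carbon between C3 and C7.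

Every barrier below is an electronic energy in the gas phase; the zero of both barriers is the separated molecules; no structure is optimised anew for either level: the geometries are those of B3LYP-D3(BJ)/def2-SVP; two barriers that lie 1.0 kcal/mol or less apart count as too close to call. Each member's transition state is the exo one; the endo paths are not compared here. The chloro member's barrier stands at 20.5 kcal/mol and the methyl member's at 19.3 kcal/mol at B3LYP-D3(BJ)/def2-SVP; between the two lies a gap of 1.2 kcal/mol, the methyl member being the lower. For the chloro member the barrier at B3LYP-D3(BJ)/def2-TZVP is 24.0 kcal/mol, for the methyl member it is 22.9 kcal/mol, a gap of 1.1 kcal/mol with the methyl member as the lower. The change from B3LYP-D3(BJ)/def2-SVP to B3LYP-D3(BJ)/def2-TZVP moves the chloro member's barrier by +3.5 kcal/mol and the methyl member's by +3.6 kcal/mol: the gap (the methyl member's barrier less the chloro member's) goes from -1.2 kcal/mol to -1.1 kcal/mol and so moves by 0.1 kcal/mol. Across 509 counted pairs of 516 reactions in this class, the median size of a barrier's move is 3.8 kcal/mol, that of a gap's move 0.3 kcal/mol; 0.9 kcal/mol or less is the move of eight gaps in ten; where the gap is called at B3LYP-D3(BJ)/def2-SVP, in 357 pairs, the order holds at B3LYP-D3(BJ)/def2-TZVP in 334, turns in 1 and is too close to call in 22; this pair is among those counted. Turning to a further pair of the class, the estimate of the gap at B3LYP-D3(BJ)/def2-TZVP is the gap at B3LYP-D3(BJ)/def2-SVP, to within 0.9 kcal/mol in eight cases of ten; the barriers themselves move at least twice as far: 3.8 kcal/mol in the median against 0.3 kcal/mol; these numbers are on the change of level alone, not on how true either level is. This pair's gap moves by 0.1 kcal/mol, within the allowance of 0.9 kcal/mol; the pair's order holds: the methyl member has the lower barrier at B3LYP-D3(BJ)/def2-SVP and at B3LYP-D3(BJ)/def2-TZVP.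

How often such an estimate holds was counted on some computed cases of the class; for further cases it may hold less often.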